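The forecaster pictured a formate ester elimination running through a closed loop of atoms. The starting material `[O:8]=[CH:3][O:9][C@@H:1]1[CH2:2]CCCC1=O` is a cyclohexanone that carries a formate ester on C1, the carbon next to the ketone. The neighbouring ring carbon C2 carries H2. In the ester, O9 is the oxygen joined to C1, C3 is the formyl carbon and O8 is the carbonyl oxygen. The products are formic acid, `[O:9]=[CH:3][OH:8]`, and the enone `O=C1[CH:1]=[CH:2]CCC1`. To get there H2-O8 forms, H2-C2 breaks and C1-O9 breaks.

The forecaster reasoned that O8 would reach over to H2 while O9 leaves C1. It expected no ions and no radicals along the way. It thought that breaking a bond from carbon to hydrogen and a bond from carbon to oxygen in one stroke should be costly.

Two effects of the ketone went into the guessed barrier. The forecaster argued that C1 would take on some positive character as O9 departs, and that the adjacent ketone would resist this. It also expected the new double bond to be conjugated with the ketone, and it thought that this help would be felt partly at the transition state. The forecaster judged that the ring should be flexible enough to let the reacting atoms reach a roughly flat loop. The forecaster concluded that the barrier should come somewhat below that of an ordinary ester elimination.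

For the geometry, the forecaster assumed that loops of this kind would change their bonds fairly evenly. It expected C1-O9 to be stretched beyond a normal bond length. It expected H2-C2 to be elongated, with the hydrogen sitting between carbon and oxygen. The forecaster thought that both bonds would be about midway, and it guessed a central transition state.

Now to the computed structure. At the saddle point the reacting atoms form a ring of six atoms, and the optimised geometry has an angle H2-C2-C1-O9 of 15° at the transition state. The bond from carbon to hydrogen starts as H2-C2 measuring 1.10 Å at the reactant end of the path, and the saddle point shows H2-C2 measuring 1.28 Å at the transition state. On that distance, the forecast of 1.35 Å for H2-C2 came out 0.07 Å too long, which counts as a hit. The bond to the leaving oxygen starts as C1-O9 measuring 1.45 Å at the reactant end of the path and is found as C1-O9 measuring 2.04 Å at the transition state. The forecast of 2.05 Å for C1-O9 came out 0.01 Å too long, which counts as a hit. The new bond to oxygen appears as H2-O8 measuring 1.36 Å, against H2-O8 measuring 0.98 Å at the product end of the path.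

The next question is what this crossing costs. A word on conventions: what follows is electronic energy at B3LYP-D3(BJ)/def2-SVP in the gas phase wherever nothing else is named, with each barrier counted from the minimum at the reactant end of the path. The calculation finds a barrier of 42.4 kcal/mol in electronic energy above the minimum at the reactant end of the path at B3LYP-D3(BJ)/def2-SVP in the gas phase. For the height, the blind forecast of 42.0 kcal/mol for the barrier in electronic energy above the minimum at the reactant end of the path at B3LYP-D3(BJ)/def2-SVP in the gas phase came out 0.4 kcal/mol too low, which counts as a hit. The overall change comes out as a 1.6 kcal/mol reaction energy in electronic energy between the minima at the two ends of the path at B3LYP-D3(BJ)/def2-SVP in the gas phase.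

How far have the bonds come at the top? For what follows, by bond order is meant the Wiberg bond order in the IAO basis, by charge the IAO charge. In these terms H2-C2 stands at 49% of its change in bond order at the transition state, and C1-O9 stands at 63% of its change in bond order. For the new bond, H2-O8 stands at 41% of its change in bond order. The formate part shows O9-C3 with a bond order of 1.48 and C3-O8 with a bond order of 1.46. In the ring there is C2-C1 with a bond order of 1.32. Over the whole set, the three forming and breaking bonds have made 51% of their change in bond order on average, and along the path the bonds change in one stage. As to where the saddle point lies, the blind forecast that the transition state would be central holds: this is a central transition state.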